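Two drawings, in this order: `C=[CH:10]O.O=[C:8]=[N:9]O>>C=[C:10](O)[C:8](=O)[NH:9]O` and `C[C:7](C)=[NH:12].N/[CH:11]=[CH:4]\N>>C[C:7]1(C)[NH:12][CH:4](N)[CH:11]1N`. Which has the higher barrier, the first reaction, where an enol adds across a hydroxy isocyanate, or the second reaction, where an imine and a diamine close a ring, and how does the gap between them read in electronic energy and in free energy?

Take the first reaction one molecule at a time. The molecule on the left is vinyl alcohol, an enol: a carbon-carbon double bond with a methylene end, and on the other carbon a hydroxy group and one hydrogen. That other carbon is C10, and the hydrogen on it is H10. The molecule beside it is a hydroxy isocyanate: a chain of oxygen, carbon and nitrogen held by two double bonds, with a hydroxy group on the nitrogen. Its middle carbon is C8 and its nitrogen is N9. The product is one molecule, a hydroxamic acid. In it C10 carries C8, C8 keeps its oxygen as a carbonyl group, and N9 hangs on C8 by a single bond. The methylene end and the hydroxy group on C10 come through untouched, and so does the hydroxy group on N9.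

Four bonds change here: two that form, one that breaks and one that loses order. The bond C8-C10 forms and joins the two molecules. The bond C10-H10 breaks. The bond N9-H10 forms, and the hydrogen that left the enol carbon ends up on the isocyanate nitrogen. The double bond N9-C8 drops to a single bond. At the transition state the reacting atoms C8, C10, H10 and N9 form a ring of four atoms, with the hydrogen as one member of it. What stands at the end that was absent at the start is a carbon-carbon link between the two molecules and a hydrogen on nitrogen; what is gone is the hydrogen on the enol carbon and the double bond to nitrogen.

The second reaction starts from acetone imine, a carbon-nitrogen double bond whose carbon, C7, carries two methyl groups and whose nitrogen, N12, carries one hydrogen. The molecule beside it is a diamine built on ethene: a carbon-carbon double bond between C4 and C11, with one amino group and one hydrogen on each of the two carbons. The product is again one molecule, an azetidine, a ring of four atoms: three carbons and one nitrogen. Walking round that ring, C7 is bonded to N12, N12 to C4, C4 to C11 and C11 back to C7. The two methyl groups stay on C7, C4 and C11 each keep their amino group and their hydrogen, and N12 keeps its hydrogen.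

Two bonds form here, C7-C11 and N12-C4. The double bond C4-C11 drops to a single bond, and the double bond C7-N12 drops to a single bond. No bond in this drawing breaks, and every hydrogen stays on the atom that held it at the start. At the transition state the reacting atoms C7, C11, C4 and N12 form a ring of four atoms, all four of them heavy atoms.

Now lay the two drawings next to each other. Each makes two new bonds, and each has four reacting atoms in a ring at its transition state. The products are of different build: the hydroxamic acid is an open chain with a carbon-carbon double bond and a carbonyl group still in it, while the azetidine is a closed ring with no double bond left anywhere. The groups differ too, with hydroxy groups on the enol and the isocyanate, and amino and methyl groups on the imine and the diamine. Counting heavy atoms gives seven in the first reaction and eight in the second. Counting bonds to hydrogen off the drawings, the enol holds four and the isocyanate one, five in all, while the imine holds seven and the diamine six, thirteen in all. Setting the two reactions side by side, in the first reaction a hydrogen is among the atoms whose bonds form or break, in the second reaction none is; both start from two molecules and end as one; the two are paired because their electronic barriers lie within 5.0 kcal/mol, their heavy atoms within three, they share no molecule and are not of one class.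

On both sides of each arrow the molecules carry no formal charge. All barriers here stand at ωB97M-V/def2-TZVP on geometries from B3LYP-D3(BJ)/def2-SVP in the gas phase; each barrier is counted from the separated molecules. A frequency calculation at B3LYP-D3(BJ)/def2-SVP gives the zero-point and thermal terms; the temperature is 298.15 K. From electronic energy to free energy, the first reaction's barrier in kcal/mol reads 48.9 (electronic energy), 46.9 (zero-point energy added), 46.2 (enthalpy), 58.5 (free energy, harmonic, 1 atm), 56.8 (free energy, low modes after Grimme, 1 M). The barrier of the second reaction, kind by kind, in kcal/mol: 52.3 (electronic energy), 53.2 (with zero-point energy), 52.1 (enthalpy), 66.7 (free energy, harmonic, 1 atm), 64.9 (free energy, low modes after Grimme, 1 M).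

Each drawing has two molecules left of its arrow and one right of it. At 298.15 K a move of the standard state from 1 atm to 1 M takes 1.9 kcal/mol (RT ln 24.46) off both free-energy barriers: two molecules become one saddle point in each reaction. The low modes' treatment after Grimme moves the first reaction's barrier by +0.2 and the second's by +0.1 kcal/mol in the last step, apart from the standard state. The second reaction's barrier is the higher in both: by 3.4 kcal/mol in electronic energy and by 8.1 kcal/mol in free energy (low modes after Grimme, 1 M), a gap wider by 4.7 kcal/mol. Zero-point energy gives -2.9, the step to enthalpy +0.4, the step to free energy -2.3 and the last step +0.1 kcal/mol to the first reaction's barrier less the second's: in sum -4.7 kcal/mol, from -3.4 kcal/mol in electronic energy to -8.1 kcal/mol in free energy (low modes after Grimme, 1 M); a plus raises the first reaction's barrier against the second's. No other step moves the gap as far as zero-point energy does; among pairs of this kind (a hydrogen at the changing bonds in one reaction alone; both from two molecules to one) drawn as this one is, computed alike, in which one step leads at all, it is that step in 57 of every 100. Adding zero-point energy moves the first reaction's barrier by -2.0 and the second reaction's by +0.9 kcal/mol: the first reaction's step is the lower by 2.9 kcal/mol.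

The bond C10-H10 sits on the enol carbon, the same carbon that carries the hydroxy group and takes up C8. The first reaction has five modes above 2,500 cm-1 in the two separate molecules and four at the saddle point; the second has thirteen and thirteen; in both the first count equals the number of bonds to hydrogen atoms; the first reaction has one such mode fewer at its saddle point and one bond to hydrogen that breaks, C10-H10; the second reaction has none fewer and none that breaks. The hydroxamic acid again has five bonds to hydrogen, one of them the new one on nitrogen, and the azetidine again has thirteen. With the stretches of bonds to hydrogen on one side and everything else on the other, the first reaction's zero-point step has -4.7 from the modes above 2,500 cm-1 and +2.7 kcal/mol from all other modes together, the second's -0.1 and +1.0 kcal/mol: the part of the modes above 2,500 cm-1 is the lower in the first reaction, by 4.6 kcal/mol. Back at the two drawings, a hydrogen moves from carbon to nitrogen in the enol's reaction alone, and for this pair the zero-point step is the lower where a hydrogen is among the atoms whose bonds form or break, as in 67 of 100 pairs of this kind; here every pair of the kind is counted, whichever step leads, and only the two zero-point steps are compared. In the first reaction one stretch of a bond to hydrogen, a mode above 2,500 cm-1, is there in the two separate molecules and not at the saddle point: that of the bond that breaks; its zero-point energy comes off the barrier; of the 4.6 kcal/mol that the modes above 2,500 cm-1 put between the two zero-point steps, all other modes together take back 1.7 kcal/mol.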